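In `CN1[CH2:9][CH:2]=[C:8](c2cccc([N+](=O)[O-])c2)[CH2:4]1>>Cn1[cH:9][cH:2][c:8](-c2cccc([N+](=O)[O-])c2)[cH:4]1.[H][H]`, the bond to be made is H9-H4 and the bonds to be broken are H9-C9 and C4-H4. The step drawn here, read from left to right, is a loss of dihydrogen from a five-membered ring (a 1,4-elimination across the ring). The reactant is a five-membered ring of four carbons and one nitrogen. The nitrogen carries a methyl group and is bonded to C9 and to C4, so both carbons that give up a hydrogen stand directly next to it. C9 is a ring methylene: it bears H9 and a second hydrogen, and its other ring neighbour is C2. C4 is a ring methylene as well: it bears H4 and a second hydrogen, and its other ring neighbour is C8. The one double bond of the ring joins C2 and C8. C2 bears a single hydrogen. C8 bears no hydrogen; it carries a phenyl ring, and that phenyl ring has a nitro group meta to the bond that joins it to C8. The nitro group and the methyl group are bystanders in this drawing, and the nitrogen keeps its three single bonds from left to right. H9 and H4 leave the ring and join as dihydrogen, the small product of the step. C2-C8 drops to a single bond. C9-C2 rises to a double bond, and C8-C4 rises to a double bond. The ring product is a pyrrole with those two new double bonds, and C9 and C4 now bear one hydrogen each. Gas phase, electronic energies, barriers from the reactant at its lowest located minimum; the geometries come from B3LYP-D3(BJ)/def2-SVP. From B3LYP/def2-SVP to B3LYP-D3(BJ)/def2-SVP this step's barrier goes from 47.1 kcal/mol to 45.6 kcal/mol: by -1.5 kcal/mol. That move has a median of -1.5 kcal/mol in its class (149 steps computed alike) and runs from -2.1 kcal/mol to -0.9 kcal/mol in eight of ten: this step lies inside that span. What to allow for on a next step of this class computed alike: 0.6 kcal/mol around the barrier at B3LYP/def2-SVP with the class's median added, as in eight of ten or more of these steps. For this step the sum is 45.6 kcal/mol and the barrier at B3LYP-D3(BJ)/def2-SVP 45.6 kcal/mol: 0.0 kcal/mol apart, within the allowance.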